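Start with the two partners. In `C/[N+:9]([O-:1])=[CH:4]/c1cccc(Cl)c1`, N9 carries a methyl group and O1, and C4 carries a hydrogen and a chlorophenyl ring; N9 bears the formal positive charge and O1 the formal negative one. In `C[C:2]#[C:3]C(F)F`, the triple bond joins C2, which carries a methyl group, to C3, which carries a difluoromethyl group.

What do the drawn structures say about the change? The product is `C[N:9]1[O:1][C:2](C)=[C:3](C(F)F)[C@@H:4]1c1cccc(Cl)c1`, and it holds a ring of five atoms. Two bonds form, C4-C3 and O1-C2. C4-N9 drops to a single bond, and the triple bond C3-C2 becomes the double bond of the ring.

The step drawn here, read from left to right, is a 1,3-dipolar cycloaddition of a nitrone to an alkyne.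

How high is the barrier of this step, and how does its number move with the kind of energy and with the level of theory? A starting convention comes first: Unless the sentence names something else, read every energy as electronic energy at ωB97M-V/def2-TZVP on geometries from B3LYP-D3(BJ)/def2-SVP in the gas phase and every barrier as measured from the complex of the two partners. On that footing, the saddle point lies at an 18.8 kcal/mol barrier at ωB97M-V/def2-TZVP//B3LYP-D3(BJ)/def2-SVP in the gas phase, in electronic energy, above the complex of the two partners.

What happens once vibrations enter? Zero-point energy is the vibrational energy that a molecule keeps even in its lowest quantum state. Including it, the calculation arrives at an 18.7 kcal/mol barrier at ωB97M-V/def2-TZVP//B3LYP-D3(BJ)/def2-SVP in the gas phase, in electronic energy with zero-point energy, above the complex of the two partners. At B3LYP-D3(BJ)/def2-SVP in the gas phase, electronic energy with zero-point energy in place of electronic energy moves the barrier, counted from the complex of the two partners, by 0.1 kcal/mol: the two values count as about the same.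

And with thermal terms? The next kind of energy brings a 17.8 kcal/mol barrier at ωB97M-V/def2-TZVP//B3LYP-D3(BJ)/def2-SVP in the gas phase, in enthalpy, above the complex of the two partners.

What does free energy make of the saddle point? The harmonic treatment yields a 21.3 kcal/mol barrier at ωB97M-V/def2-TZVP//B3LYP-D3(BJ)/def2-SVP in the gas phase, in free energy (harmonic, 1 atm), above the complex of the two partners. At B3LYP-D3(BJ)/def2-SVP in the gas phase, free energy (harmonic, 1 atm) in place of electronic energy raises the barrier, counted from the complex of the two partners, by 2.5 kcal/mol. The second treatment yields a 20.2 kcal/mol barrier at ωB97M-V/def2-TZVP//B3LYP-D3(BJ)/def2-SVP in the gas phase, in free energy (low modes after Grimme, 1 atm), above the complex of the two partners. At B3LYP-D3(BJ)/def2-SVP in the gas phase, free energy (low modes after Grimme, 1 atm) in place of electronic energy raises the barrier, counted from the complex of the two partners, by 1.4 kcal/mol.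

Does the standard state move these values? For the first treatment, the calculation has a 21.3 kcal/mol barrier at ωB97M-V/def2-TZVP//B3LYP-D3(BJ)/def2-SVP in the gas phase, in free energy (harmonic, 1 M), above the complex of the two partners. For the second, it has a 20.2 kcal/mol barrier at ωB97M-V/def2-TZVP//B3LYP-D3(BJ)/def2-SVP in the gas phase, in free energy (low modes after Grimme, 1 M), above the complex of the two partners.

What remains when the geometries stay and the level of theory changes? Returning to the bare electronic energy, with the saddle point and the minima on both sides kept as optimised at B3LYP-D3(BJ)/def2-SVP, the barrier in electronic energy above the complex of the two partners in the gas phase comes to 18.2 kcal/mol at B3LYP-D3(BJ)/def2-SVP, 17.5 kcal/mol at M06-2X/6-31G(d), 16.0 kcal/mol at PBE0-D3(BJ)/def2-SVP, 17.6 kcal/mol at PBE0-D3(BJ)/def2-TZVP and 18.8 kcal/mol at ωB97M-V/def2-TZVP.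

How does each level stand against the one that made the geometries? Taking the levels in turn, from B3LYP-D3(BJ)/def2-SVP to M06-2X/6-31G(d)//B3LYP-D3(BJ)/def2-SVP the barrier, counted from the complex of the two partners, moves by 0.7 kcal/mol: the two values count as about the same; both barriers are in electronic energy in the gas phase. For the second comparison, from B3LYP-D3(BJ)/def2-SVP to PBE0-D3(BJ)/def2-SVP//B3LYP-D3(BJ)/def2-SVP the barrier, counted from the complex of the two partners, falls by 2.2 kcal/mol; both barriers are in electronic energy in the gas phase. For the third, from B3LYP-D3(BJ)/def2-SVP to PBE0-D3(BJ)/def2-TZVP//B3LYP-D3(BJ)/def2-SVP the barrier, counted from the complex of the two partners, moves by 0.6 kcal/mol: the two values count as about the same; both barriers are in electronic energy in the gas phase.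

Where does the step lead?

The step has a reaction energy of -43.8 kcal/mol at ωB97M-V/def2-TZVP//B3LYP-D3(BJ)/def2-SVP in the gas phase, in electronic energy, between the minima at the two ends of the path.

It also has a reaction energy of -37.6 kcal/mol at B3LYP-D3(BJ)/def2-SVP in the gas phase, in electronic energy, between the minima at the two ends of the path.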